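Which bonds have to be made and broken in `[H]/[O+:5]=[C-:8]\[CH:7](C)[CH2:6]N>>C/[CH:7]=[C:8](\[OH:5])[CH2:6]N`, and how high is the barrier of this step? In this step a carbon-carbon bond forms, a carbon-carbon bond breaks, a carbon-carbon single bond becomes a double bond and a carbon-oxygen double bond becomes a single bond; the steps of its class, steps that start from one molecule, taken from a public data set and computed anew, all share this pattern of bonds between the same elements. The class takes in which changing bonds share an atom and leaves out all else in a structure; in size the members go up to 10 non-hydrogen atoms.

C6-C8 forms and C6-C7 breaks: C6 and its amino group pass from C7 to C8. In the same step C8-O5 drops to a single bond and C8-C7 rises to a double bond. The reactant is an acyclic molecule of six non-hydrogen atoms. At one end stands O5, which carries a hydrogen and a formal positive charge and is double-bonded to C8. C8 carries a formal negative charge and has C7 as its neighbour along the chain. C7 is a methine carbon that bears a methyl group, one hydrogen and C6. C6 is a methylene carbon that bears the amino group. At the saddle point three of the four labelled atoms, C6, C7 and C8, form a ring, and O5 lies outside it. The product is an enol with no formal charges: C8 now bears the hydroxy group of O5, the aminomethyl group and a double bond to C7, and C7 now bears the methyl group, one hydrogen and that double bond.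

Counted from the minimum at the reactant end of the path: electronic energies, gas phase, geometries from B3LYP-D3(BJ)/def2-SVP throughout. 27.5 kcal/mol at M06-2X/def2-TZVP, 29.3 kcal/mol at ωB97M-V/def2-TZVP: this step's barrier moves by +1.8 kcal/mol between the two. Eight of ten of the 62 steps of its class computed alike show a move between +1.2 kcal/mol and +3.1 kcal/mol, with a median of +1.8 kcal/mol: this step lies inside that span. For a next step of this class computed alike, add the class's median to its barrier at M06-2X/def2-TZVP and allow 1.3 kcal/mol either way for the barrier at ωB97M-V/def2-TZVP: the sum lay that near in eight of ten or more of the steps counted. This step's own barriers, 27.5 kcal/mol at M06-2X/def2-TZVP and 29.3 kcal/mol at ωB97M-V/def2-TZVP, differ by 1.8 kcal/mol; once the median is added the distance is 0.0 kcal/mol (the sum: 29.3 kcal/mol): within the allowance. This step is one of the 62 steps counted.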